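`O=[C:4]=[CH:9]F.C[CH:3]=[O:6]>>C[C@@H:3]1[C@@H:9](F)[C:4](=O)[O:6]1`

`O=[C:4]=[CH:9]F.CC[CH:3]=[O:6]>>CC[C@@H:3]1[C@@H:9](F)[C:4](=O)[O:6]1`

Each of the two reactions drawn here, read from left to right, is a [2+2] cycloaddition of a ketene with a carbonyl compound to a beta-lactone.

Same in both: the ketene partner is fluoroketene, where C4 carries an oxygen and is doubly bonded to C9, and C9 carries the fluorine and a hydrogen. The other partner is an aldehyde, with C3 as its carbonyl carbon and O6 as its carbonyl oxygen. In both reactions C9-C3 forms and C4-O6 forms. C9-C4 drops to a single bond, and C3-O6 drops to a single bond. The aldehyde is acetaldehyde in the methyl member and propanal in the ethyl member. So the one changed group is a methyl group versus an ethyl group, and it sits directly on C3, an atom that gains a bond. Each product is a beta-lactone, with a four-membered ring. Its ring runs C3, C9, C4, O6, with the fluorine on C9, the carbonyl oxygen on C4 and the varied group on C3.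

For either member a barrier is the height above the separated molecules; at 1.0 kcal/mol or less a gap counts as too close to call; both levels use one set of geometries, optimised at B3LYP-D3(BJ)/def2-SVP; every barrier below is an electronic energy in the gas phase. At B3LYP/def2-SVP one finds a barrier of 11.2 kcal/mol for the methyl member and of 12.4 kcal/mol for the ethyl member; the gap is 1.2 kcal/mol, and the lower barrier is the methyl member's. At B3LYP-D3(BJ)/def2-SVP the calculation gives 7.6 kcal/mol for the methyl member and 8.3 kcal/mol for the ethyl member, a gap of 0.7 kcal/mol: too close to call. The barriers move by -3.6 kcal/mol for the methyl member and by -4.1 kcal/mol for the ethyl member between B3LYP/def2-SVP and B3LYP-D3(BJ)/def2-SVP: the gap (the ethyl member's barrier less the methyl member's) goes from +1.2 kcal/mol to +0.7 kcal/mol and so moves by 0.5 kcal/mol. For the 461 pairs counted in this class, which 357 reactions make up, the sizes of the moves have these medians: 5.6 kcal/mol for a barrier, 0.7 kcal/mol for a gap; for eight of ten gaps the move is 1.4 kcal/mol or less; 356 of the pairs have a gap that is called at B3LYP/def2-SVP: at B3LYP-D3(BJ)/def2-SVP the order is kept in 318 of these, turned round in 1 and too close to call in 37; the count takes in this pair too. Turning to a further pair of the class, carry the gap over from B3LYP/def2-SVP to B3LYP-D3(BJ)/def2-SVP unchanged and allow 1.4 kcal/mol, which covers eight cases of ten; the barriers themselves move at least twice as far: 5.6 kcal/mol in the median against 0.7 kcal/mol; the 1.4 kcal/mol comes from the spread of the gaps' moves and says nothing of the error of either level. This pair's gap moves by 0.5 kcal/mol, within the allowance of 1.4 kcal/mol; the order of the two is called at B3LYP/def2-SVP and too close to call at B3LYP-D3(BJ)/def2-SVP.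

How often such an estimate holds was counted on some computed cases of the class; for further cases it may hold less often.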